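`CC[C:1](=[O:6])/[CH:8]=[CH:9]\[O:5][C:2](C)=O>>CC/[C:1]([O:6][C:2](C)=O)=[CH:8]/[CH:9]=[O:5]`

`C[C:2](=O)[O:5]/[CH:9]=[CH:8]\[C:1](c1ccccn1)=[O:6]>>C[C:2](=O)[O:6]/[C:1](c1ccccn1)=[CH:8]\[CH:9]=[O:5]`

Read from left to right, both reactions drawn here are of one class: each is a 1,5-shift of an acyl group between the two oxygens of an enol ester of a 1,3-dicarbonyl compound.

The working part of the molecule is the same in both reactions. Each reactant is a ketone with its carbonyl carbon C1 and carbonyl oxygen O6. C1 is joined to C8, and C8 is joined to C9 by a double bond. C9 carries the oxygen O5, and O5 carries an acetyl group through that group's carbonyl carbon C2, so the far end of each reactant is an enol acetate.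

In both reactions the acetyl group passes from O5 to O6: the O6-C2 bond forms and the O5-C2 bond breaks. In the same step, C1-C8 rises to a double bond, C9-O5 rises to a double bond, O6-C1 drops to a single bond and C8-C9 drops to a single bond. Each product is an aldehyde at C9, with O5 as its oxygen, and an enol acetate at C1, through O6.

One group differs, the one on C1. The ethyl member has an ethyl group there. The 2-pyridyl member has a pyridine ring, joined through the ring carbon next to the nitrogen. This group sits directly on C1, which keeps its three neighbours while two of its bonds change order, and it stands next to O6, where the new bond forms.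

A gap is called only where it is larger than 1.0 kcal/mol; both levels use one set of geometries, optimised at B3LYP-D3(BJ)/def2-SVP; both members' barriers are counted from the reactant at its lowest located minimum; all barriers here are electronic energies in the gas phase.

For the ethyl member the barrier at B3LYP/def2-SVP is 16.9 kcal/mol, for the 2-pyridyl member it is 16.4 kcal/mol: 0.5 kcal/mol apart, and so too close to call.

At B3LYP-D3(BJ)/def2-SVP the barrier is 15.5 kcal/mol for the ethyl member and 14.4 kcal/mol for the 2-pyridyl member; between the two lies a gap of 1.1 kcal/mol, the 2-pyridyl member being the lower.

Set against B3LYP/def2-SVP, B3LYP-D3(BJ)/def2-SVP moves the ethyl member's barrier by -1.4 kcal/mol and the 2-pyridyl member's by -2.0 kcal/mol; the 2-pyridyl member's barrier less the ethyl member's makes a gap of -0.5 kcal/mol before the change and of -1.1 kcal/mol after, a move of 0.6 kcal/mol.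

Over 311 counted pairs, made of 235 reactions of this class, by size, the median move is 0.6 kcal/mol for a barrier and 0.2 kcal/mol for a gap, and eight gaps of ten move by 1.0 kcal/mol or less; where the gap is called at B3LYP/def2-SVP, in 179 pairs, the order holds at B3LYP-D3(BJ)/def2-SVP in 159, turns in none and is too close to call in 20; the class's count takes in this pair too.

Turning to a further pair of the class, take the gap at B3LYP/def2-SVP as the estimate of the gap at B3LYP-D3(BJ)/def2-SVP, usually to within 1.0 kcal/mol; a single barrier is another matter: its median move, 0.6 kcal/mol, is at least twice the gap's, 0.2 kcal/mol; what is counted is what the change of level does to a pair's gap, not the error of either level.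

Here the gap moves by 0.6 kcal/mol, which is within the allowance of 1.0 kcal/mol; at B3LYP/def2-SVP the two are too close to call; at B3LYP-D3(BJ)/def2-SVP the 2-pyridyl member has the lower barrier.

How often such an estimate holds was counted on some computed cases of the class; for further cases it may hold less often.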